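`Fc1ccccc1/[CH:7]=[S+:8]/[O-:3].CS[CH:9]=[CH2:6]>>CS[C@H:9]1[O:3][S:8][C@H:7](c2ccccc2F)[CH2:6]1`

`Fc1c(F)c(F)c(/[CH:7]=[S+:8]/[O-:3])c(F)c1F.CS[CH:9]=[CH2:6]>>CS[C@H:9]1[O:3][S:8][C@H:7](c2c(F)c(F)c(F)c(F)c2F)[CH2:6]1`

The pair shown is made of two reactions of a single class: from left to right as drawn, a 1,3-dipolar cycloaddition of a sulfine (a thiocarbonyl oxide) to an alkene each time.

Both reactions use the same alkene and the same working end of the sulfine. Each left-hand side holds two separate molecules. One is the alkene, with a methylene end, C6, double-bonded to C9, and a methylthio group on C9. The other is the sulfine: its carbon, C7, carries one hydrogen and an aryl group and is double-bonded to the sulfur, S8, which has a formal plus charge and is bonded to the oxygen, O3, with a formal minus charge. Each right-hand side holds a single molecule, built on a saturated ring of five atoms: C9, O3, S8, C7 and C6. It has no formal charges.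

Two bonds form, C7-C6 and O3-C9, and they close the ring. The two double bonds are gone: C7-S8 drops to a single bond, and C6-C9 drops to a single bond.

The one group that changes is the aryl group on C7. In the 2-fluorophenyl member, a single fluorine stands on the ring carbon next to the one bonded to C7. In the pentafluorophenyl member, every ring carbon apart from that one bears a fluorine. On both sides of each reaction the group sits directly on C7, an atom whose bonds change, and the fluorine atoms stand further off.

In the solvent model no structure is relaxed again: reactants and products stand as optimised in the gas phase; for both members the reaction energy is taken between the separate, relaxed molecules of the two sides, right-hand side less left-hand side; the level B3LYP-D3(BJ)/def2-SVP and electronic energy are common to the four reaction energies; a difference of 1.0 kcal/mol or less is too close to call; above that, the lower reaction energy is the more negative or less positive one.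

In the gas phase, -43.7 kcal/mol is computed as the reaction energy of the 2-fluorophenyl member, -44.6 kcal/mol as that of the pentafluorophenyl member: too close to call, the difference being 0.9 kcal/mol.

For the reaction energy in a conductor-like polarizable continuum model of toluene the calculation returns -41.9 kcal/mol for the 2-fluorophenyl member and -43.3 kcal/mol for the pentafluorophenyl member: a difference of 1.4 kcal/mol, and the pentafluorophenyl member lies lower.

Subtracting the 2-fluorophenyl member's reaction energy from the pentafluorophenyl member's gives the energy of a formal exchange: the pentafluorophenyl member's reaction forwards, the 2-fluorophenyl member's backwards.

On going from the gas phase to the conductor-like model of toluene the reaction energy of the 2-fluorophenyl member shifts by +1.8 kcal/mol, the one of the pentafluorophenyl member by +1.3 kcal/mol; the difference was -0.9 kcal/mol and becomes -1.4 kcal/mol: a change of 0.5 kcal/mol.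

The count for this class covers 480 pairs built from 376 reactions: 0.3 kcal/mol is the median size of a difference's change, 1.8 kcal/mol that of a reaction energy's shift; in eight pairs out of ten the change is 0.5 kcal/mol or less; 374 pairs can be ranked in the gas phase, and in the conductor-like model of toluene the ranking is unchanged in 364, reversed in none and lost, as too close, in 10; this pair was itself counted.

For one more pair from the class, the difference in the gas phase is kept as the estimate in the conductor-like model of toluene, with 0.5 kcal/mol either way covering eight cases out of ten; of the 374 ranked pairs the ranking survives in 364; one reaction energy alone shifts by 1.8 kcal/mol in the median, at least double the 0.3 kcal/mol of a difference; whether the continuum model is right in itself, these counts do not say.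

The rule, applied to this pair, misses by 0.5 kcal/mol, within the 0.5 kcal/mol allowed; and a ranking is possible in the conductor-like model of toluene (the pentafluorophenyl member lower) but not in the gas phase.

How often such an estimate holds was counted on some computed cases of the class; for further cases it may hold less often.

Oxidised sulfur needs a larger basis than def2-SVP. On the same geometries the more reliable ωB97M-V/def2-TZVP gives gas-phase reaction energies of -36.6 kcal/mol for the 2-fluorophenyl member and -37.5 kcal/mol for the pentafluorophenyl member.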